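How far along its path does the saddle point of the step `C[C:4]1=[CH:3]CCC1=O.C[C:7](=[O:2])[O:5][OH:6]>>C[C@@:4]12C(=O)CC[C@@H:3]1[O:6]2.C[C:7]([OH:2])=[O:5]` lie, and where does that place it among the steps of its class?

Three bonds have to be made, C4-O6, C3-O6 and H6-O2, and two have to be broken, O6-H6 and O6-O5. The step drawn here, read from left to right, is an epoxidation of an alkene by a peracid (the Prilezhaev reaction).

The alkene `CC1=CCCC1=O` is a ketone built on a five-membered ring that holds one carbon-carbon double bond. In the labelled form `C[C:4]1=[CH:3]CCC1=O`, that double bond is C4-C3. C4 carries a methyl group, has no hydrogen and is bonded directly to the ketone carbon of the ring. C3 carries one hydrogen and a ring methylene group. The peracid `CC(=O)OO` is peracetic acid. In the labelled form `C[C:7](=[O:2])[O:5][OH:6]`, C7 carries a methyl group, is doubly bonded to O2 and singly bonded to O5, and the chain runs on through O5 to O6, which holds H6.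

O6 is the atom that moves from the peracid to the alkene. C4-O6 forms, C3-O6 forms, and O6-O5 breaks. C4-C3 drops to a single bond. H6 leaves O6 and goes to O2: O6-H6 breaks and H6-O2 forms in the same step. On the acid side, C7-O2 drops to a single bond and O5-C7 rises to a double bond. The two oxygens on C7 exchange their roles.

The product `C[C@]12O[C@H]1CCC2=O`, labelled `C[C@@:4]12C(=O)CC[C@@H:3]1[O:6]2`, keeps the five-membered ring and the ketone group and gains a three-membered ring of one oxygen and two carbons. That oxygen is O6, and its two carbons are C4 and C3. C4 still carries the methyl group and stands next to the ketone carbon, and C3 still carries its hydrogen. The other product, `C[C:7](=[O:5])[OH:2]`, is acetic acid, with the former H6 on O2 and a double bond from C7 to O5.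

At B3LYP-D3(BJ)/def2-SVP in the gas phase: electronic energies, counted from the complex of the two partners; a bond's progress is the share made of its change in Wiberg bond order between the path's two ends. The barrier comes to 23.2 kcal/mol, the reaction energy to -46.5 kcal/mol. The saddle point has C4-O6 at 2.17 Å (bond order 0.25), C3-O6 at 1.95 Å (bond order 0.37), H6-O2 at 1.59 Å (bond order 0.17), O6-H6 at 1.02 Å (bond order 0.70) and O6-O5 at 1.85 Å (bond order 0.50). At the saddle point the several forming and breaking bonds have come 29% of their way on the mean; its class, 120 steps computed alike, has a median of 28%, with eight of ten from 23% to 32%: this step lies inside that span. Of these steps the half with a reaction energy of -52.6 kcal/mol or under has its saddle points at a median of 27%, the other half at 29%: in this class the bonds have come less far at the saddle points of the more downhill steps; this step is of the less downhill half. Beside two other classes computed alike, from the most downhill on, each with its median reaction energy and the median of how far the bonds have come at its saddle points: this step's class, 120 steps: -52.6 kcal/mol, 28%; a six-electron ring closure of a dienylketene to a cyclohexa-2,4-dienone, 94 steps: -28.2 kcal/mol, 28%; a four-electron ring opening of a 1-azetine, 284 steps: -6.2 kcal/mol, 46%. On a next step of this step's class allow for 5 points to either side of the class's median: eight of ten or more of its steps lie within that; less far the more downhill that next step is.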